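Five reacting atoms form the ring in which the bonds change, and the reaction of the cyanomethyl member marks them: `C/[N+:2]([CH2-:5])=[CH:9]/C.C[C:6](C)=[CH:8]CC#N>>C[N:2]1[CH2:5][C@@H:8](CC#N)[C:6](C)(C)[C@H:9]1C`. N2, C5 and C9 belong to the dipole `C/[N+:2]([CH2-:5])=[CH:9]/C`, and C6 and C8 to the alkene `C[C:6](C)=[CH:8]CC#N`. Two bonds form, C9-C6 and C5-C8, and they close a five-membered ring containing N2 in the product `C[N:2]1[CH2:5][C@@H:8](CC#N)[C:6](C)(C)[C@H:9]1C`. In the same step, C9-N2 and C6-C8 each drop to a single bond.

The trifluoromethyl member is the same reaction with one group exchanged: `C/[N+:2]([CH2-:5])=[CH:9]/C.C[C:6](C)=[CH:8]C(F)(F)F>>C[N:2]1[CH2:5][C@H:8](C(F)(F)F)[C:6](C)(C)[C@@H:9]1C`. Its alkene is `C[C:6](C)=[CH:8]C(F)(F)F`, and the dipole stays as it was. The exchanged group stands directly on C8, and C8 is itself a bond-forming atom: C5-C8 closes there. C6, the other alkene carbon, carries two methyl groups in both members and bonds to C9.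

This placing opens three questions. What does the exchange of this one group do to the barrier? Does anything change at C5-C8, the bond formed at the substituted carbon, and does anything reach C9-C6 at the other side of the ring? And how do the two reactions compare where the step ends?

Unless the sentence names something else, read every energy as electronic energy at ωB97M-V/def2-TZVP on geometries from B3LYP-D3(BJ)/def2-SVP in the gas phase and every barrier as measured from the separated molecules. On the question of the barrier, from the trifluoromethyl member to the cyanomethyl member the barrier in electronic energy above the separated molecules at ωB97M-V/def2-TZVP//B3LYP-D3(BJ)/def2-SVP in the gas phase goes up by 3.5 kcal/mol, from 0.9 kcal/mol to 4.4 kcal/mol.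

The transition states come next, and in them the bond to ask about is C5-C8, formed at the atom that bears the exchanged group. C5-C8 at the transition state of the trifluoromethyl member, 2.51 Å, is longer than that bond at the transition state of the cyanomethyl member, 2.47 Å. Each member also allows its two forming bonds to be set beside each other. C5-C8 at the transition state of the trifluoromethyl member, 2.51 Å, is longer than C9-C6, 2.47 Å, while C9-C6 at the transition state of the cyanomethyl member, 2.47 Å, and C5-C8, 2.47 Å, are about the same.

A length leaves open how far a bond has come, and the measure for that is the bond order: by bond order is meant the Wiberg bond order in the IAO basis, at B3LYP-D3(BJ)/def2-SVP. Across the pair, the two members are about the same in the C9-C6 distance, the share of its change in bond order that C9-C6 has made and the share of its change in bond order that C5-C8 has made, all at the transition state. Within each member, the two forming bonds can then be compared: C9-C6 and C5-C8 are about equally far along at the transition state of the trifluoromethyl member, and at the transition state of the cyanomethyl member, C5-C8 and C9-C6 are about equally far along.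

Where does each transition state lie on its path? The transition state is early in both members.

Where does the step end? The reaction energy in electronic energy between the separate, relaxed molecules of the two sides at ωB97M-V/def2-TZVP//B3LYP-D3(BJ)/def2-SVP in the gas phase for the trifluoromethyl member, -71.3 kcal/mol, and that for the cyanomethyl member, -70.8 kcal/mol, are about the same.

One further comparison of the two members remains, for the reader to set beside the barriers given above: the barrier in electronic energy above the separated molecules at B3LYP-D3(BJ)/def2-SVP in the gas phase for the trifluoromethyl member, -4.2 kcal/mol, is lower than that for the cyanomethyl member, -0.1 kcal/mol.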